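Reading `CC(=O)[N-:3]/[N+:7](C)=[N:9]/C.C=CC[CH:1]=[CH2:8]>>C=CC[C@@H:1]1[N:9](C)[N:7](C)[N:3](C(C)=O)[CH2:8]1` from left to right, two bonds have to be made, N9-C1 and N3-C8, while N9-N7 drops to a single bond and C1-C8 drops to a single bond. As drawn, from left to right, this step is a 1,3-dipolar cycloaddition of an azimine to an alkene. The azimine `C/[N:9]=[N+:7](\C)[N-:3]C(C)=O` is an open chain of three nitrogen atoms, N3, N7 and N9, and it is neutral overall. N3 stands at one end of the chain, carries the formal negative charge and bears an acetyl group. N7 is the central atom, carries the formal positive charge and bears a methyl group. N9 stands at the other end, bears a methyl group of its own and is joined to N7 by the drawn double bond. The alkene `C=CC[CH:1]=[CH2:8]` is a chain of five carbon atoms with a double bond at each end and one methylene group between the two. Of these two double bonds, the one between the labelled atoms C1 and C8 reacts. C8 is a terminal methylene carbon with two hydrogens, and C1 carries one hydrogen and an allyl group. N9 is thus bound to the substituted alkene carbon and N3 to the terminal one. All atoms of the two reactants stay in the product, which is new in one respect: a five-membered ring of C1, N9, N7, N3 and C8, with the formal charges gone. C1 is now a stereocentre bearing the allyl group, whose own double bond stays as drawn, and C8 is a ring methylene group.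

Gas phase, electronic energies, barriers from the separated molecules; the geometries come from B3LYP-D3(BJ)/def2-SVP. -0.5 kcal/mol: by so much this step's barrier moves from M06-2X/def2-TZVP, 9.5 kcal/mol, to ωB97M-V/def2-TZVP, 9.0 kcal/mol. The 162 steps of its class computed alike show -0.6 kcal/mol in the median for that change, eight of ten between -1.4 kcal/mol and +0.2 kcal/mol: this step lies inside that span. In eight of ten or more of these steps the class's median, added to the barrier at M06-2X/def2-TZVP, gave the barrier at ωB97M-V/def2-TZVP to within 0.8 kcal/mol: on a next step of the class computed alike allow for that much. This step's own sum, 8.9 kcal/mol, misses its barrier at ωB97M-V/def2-TZVP by 0.1 kcal/mol: within the allowance; taken as it is, the barrier at M06-2X/def2-TZVP misses that at ωB97M-V/def2-TZVP by 0.5 kcal/mol; this step is itself among the 162 steps counted.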